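Two groups stand on the benzene ring of the structures drawn here, `CN(C)C(=O)c1cc[c:9]([N+:2]#[C-:8])cc1>>CN(C)C(=O)c1cc[c:9]([C:8]#[N:2])cc1`, para to each other: an isocyano group and a dimethylamide group. As drawn, from left to right, this step is a rearrangement of an isocyanide to a nitrile.

The ring is six-membered, and all of its atoms are carbon. One ring carbon, C9, bears the isocyano group through a bond to N2. N2 is joined to the terminal carbon C8 by a triple bond, and the drawing gives N2 a formal positive charge and C8 a formal negative charge. C8 carries no further substituent. The two ring neighbours of C9 each bear one hydrogen, so no substituent stands directly next to this carbon on either side. The dimethylamide group sits on the ring carbon para to C9: its carbonyl carbon is attached to the ring, carries a doubly bonded oxygen, and is bonded to a nitrogen that bears two methyl groups. This group has no label, and none of its bonds is among those that change. The four ring hydrogens are also the same on both sides of the arrow.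

A single molecule stands on each side, and no second species is drawn. The drawing gives the two ends of the step and leaves the path between them open. Two bonds change: C9-C8 forms and C9-N2 breaks. The carbon-nitrogen triple bond of the group is drawn on both sides, so its two atoms stay joined to each other. In the product, `CN(C)C(=O)c1cc[c:9]([C:8]#[N:2])cc1`, C9 bears a cyano group through the new bond to C8, N2 is the terminal atom, and the formal charges are gone.

In this class one molecule passes through the saddle point; level, geometries and harmonic frequencies: B3LYP-D3(BJ)/def2-SVP; an ideal gas, 298.15 K, 1 atm; barriers count from the reactant at its lowest located minimum. A Gibbs free energy of activation adds to the electronic barrier the changes in zero-point energy, thermal enthalpy and, times minus the temperature, entropy. 42.2 kcal/mol in electronic energy, 40.7 kcal/mol in free energy: a correction of -1.5 kcal/mol. In the 192 reactions counted for this class the median correction is -1.5 kcal/mol, four in five from -1.9 kcal/mol to -1.3 kcal/mol; here it lies inside that range. A margin of 0.4 kcal/mol around the electronic barrier less 1.5 kcal/mol took in at least four in five of these reactions: keep it for a further reaction. 42.2 kcal/mol less 1.5 kcal/mol leaves 40.7 kcal/mol; computed: 40.7 kcal/mol; the gap, 0.0 kcal/mol, lies inside the margin.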